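In `Brc1ccc([C:5]#[N+:10][N-:4][C:7]2=[C:3]([CH3:8])CCC2)cc1>>Brc1ccc(/[CH:5]=[N:10]/[N:4]=[C:7]2/CCC[C:3]2=[CH2:8])cc1`, one bond has to be made and one has to be broken. H8-C5 forms. H8-C8 breaks. H8 starts on the methyl carbon C8, attached to C3 of the five-membered ring, and ends on C5, the carbon that carries the bromophenyl group. Its move spans the chain C8, C3, C7, N4, N10, C5. Along that chain the drawing rewrites further bonds: C8-C3 rises to a double bond, C3-C7 drops to a single bond, C7-N4 rises to a double bond, and the triple bond N10-C5 is drawn double in the product. The reactant carries a formal positive charge on N10 and a formal negative charge on N4; the product carries neither.

The step drawn here, read from left to right, is a [1,6] shift of hydrogen from a methyl group, cis to the dipole on the far carbon of the vinyl group, to the nitrile carbon of an N-vinyl nitrile imine, giving an azine. This shift is one of two rival steps of this nitrile imine, and this calculation does not show it to beat the other, ring closure to a 4H-pyrazole.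

How high is the saddle point between these two structures? From which starting point is that height counted? How does the figure respond when the same geometries go to other levels of theory, or into a continuum medium?

For the energies, the setting, unless another is named: electronic energy, ωB97M-V/def2-TZVP//B3LYP-D3(BJ)/def2-SVP, the gas phase, with a barrier measured from the reactant at its lowest located minimum. The saddle point of this step carries a barrier of 25.6 kcal/mol at ωB97M-V/def2-TZVP//B3LYP-D3(BJ)/def2-SVP in the gas phase, in electronic energy, above the reactant at its lowest located minimum. The path through the saddle point also has a minimum of its own at the reactant end, and this is a second starting point for the count. From that point the same saddle point carries a barrier of 23.4 kcal/mol at ωB97M-V/def2-TZVP//B3LYP-D3(BJ)/def2-SVP in the gas phase, in electronic energy, above the minimum at the reactant end of the path. Both figures belong to one and the same structure at the top of the path.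

The level of theory is the next thing to vary. With the saddle point and the minima on both sides kept as optimised at B3LYP-D3(BJ)/def2-SVP, the barrier in electronic energy above the reactant at its lowest located minimum in the gas phase comes to 25.2 kcal/mol at B3LYP-D3(BJ)/def2-SVP, 27.5 kcal/mol at M06-2X/6-31G(d), 29.3 kcal/mol at M06-2X/def2-TZVP and 25.6 kcal/mol at ωB97M-V/def2-TZVP. Set against the level of the geometries themselves, in electronic energy in the gas phase, the change from B3LYP-D3(BJ)/def2-SVP to M06-2X/6-31G(d)//B3LYP-D3(BJ)/def2-SVP raises the barrier, counted from the reactant at its lowest located minimum, by 2.3 kcal/mol. Likewise, in electronic energy in the gas phase, the change from B3LYP-D3(BJ)/def2-SVP to M06-2X/def2-TZVP//B3LYP-D3(BJ)/def2-SVP raises the barrier, counted from the reactant at its lowest located minimum, by 4.1 kcal/mol.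

The medium comes last, in four continuum treatments of two solvents. To begin, going from the gas phase to a conductor-like polarizable continuum model of acetonitrile at B3LYP-D3(BJ)/def2-SVP, in electronic energy, moves the barrier, counted from the reactant at its lowest located minimum, by 0.6 kcal/mol: the two values count as about the same. Next, going from the gas phase to the SMD (solvation model based on density) continuum model of acetonitrile at B3LYP-D3(BJ)/def2-SVP, in electronic energy, moves the barrier, counted from the reactant at its lowest located minimum, by 0.1 kcal/mol: the two values count as about the same. Turning to the second solvent, going from the gas phase to a conductor-like polarizable continuum model of toluene at B3LYP-D3(BJ)/def2-SVP, in electronic energy, moves the barrier, counted from the reactant at its lowest located minimum, by 0.3 kcal/mol: the two values count as about the same. For the fourth treatment, going from the gas phase to the SMD (solvation model based on density) continuum model of toluene at B3LYP-D3(BJ)/def2-SVP, in electronic energy, moves the barrier, counted from the reactant at its lowest located minimum, by 0.5 kcal/mol: the two values count as about the same.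

Where does the path lead? It ends at the azine `C=C1CCC/C1=N/N=C/c1ccc(Br)cc1`. The step has a reaction energy of -31.2 kcal/mol at ωB97M-V/def2-TZVP//B3LYP-D3(BJ)/def2-SVP in the gas phase, in electronic energy, between the minima at the two ends of the path. The same path shows a reaction energy of -24.1 kcal/mol at B3LYP-D3(BJ)/def2-SVP in the gas phase, in electronic energy, between the minima at the two ends of the path.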